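The bonds to be made and those to be reduced carry their atom labels in the reaction as drawn, `C[C:3](O[C:1](N)=[C:9](C)C)=[O:2]>>C[C:3]12O[C:1]1(N)[C:9](C)(C)[O:2]2`. A class here gathers steps in which the same bonds change; in this step a carbon-carbon bond forms, a carbon-oxygen bond forms, a carbon-carbon double bond becomes a single bond and a carbon-oxygen double bond becomes a single bond; its fellow members are steps that start from one molecule, from a public data set, recomputed here. In the steps of one class the same bonds change and the same ones share an atom; the members have at most 9 non-hydrogen atoms. The reactant is one open-chain molecule. Its acetyl carbon C3 bears a methyl group and the double-bonded O2, and it is joined through an unlabelled ester oxygen to C1. C1 carries an amino group and is double-bonded to C9, which carries two methyl groups. O2 and C9 stand at the two ends of the chain O2, C3, ester oxygen, C1, C9. The new bond C1-C3 forms between the two carbons flanking the ester oxygen, and the new bond C9-O2 joins the ends of that chain. C1-C9 drops to a single bond, and C3-O2 drops to a single bond. At the saddle point the reacting atoms C1, C9, O2 and C3 form a ring of four atoms. The product is bicyclic: a three-membered ring of C1, C3 and the ester oxygen shares the C1-C3 bond with a four-membered ring of C1, C9, O2 and C3. C3 now bears a methyl group, two oxygens and C1; C1 bears the amino group, the ester oxygen, C3 and C9; C9 bears two methyl groups, C1 and O2. One level throughout, B3LYP-D3(BJ)/def2-SVP, gas phase, geometries and harmonic frequencies included; in this class one molecule passes through the saddle point; each barrier is taken from the minimum at the reactant end of the path. A barrier with zero-point energy is the electronic barrier plus the change in the energy that vibrations retain at absolute zero. This step's barrier goes from 77.1 kcal/mol in electronic energy to 74.9 kcal/mol with zero-point energy: by -2.2 kcal/mol. 107 of this class's steps give a median correction of -1.6 kcal/mol; their middle four fifths span -2.5 kcal/mol to -1.0 kcal/mol; the step told here lies inside that range. With 1.6 kcal/mol taken off, the electronic barrier met the barrier with zero-point energy within 0.9 kcal/mol in at least four of five counted steps; the same serves for a further step of the class. For this step the median correction gives 75.5 kcal/mol, the computed barrier 74.9 kcal/mol: a gap of 0.6 kcal/mol, inside the margin.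

How often such an estimate holds was counted on some computed cases of the class; for further cases it may hold less often.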